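Both paths start from the same two molecules, `CC(=O)[N-:5][N+:4](C)=[CH2:1]` and the alkyne `CCO[C:3]#[CH:9]`. In the three-atom unit of the first molecule, the methylene carbon C1 is double-bonded to N4, which carries the methyl group and a formal positive charge. N5 sits on the other side of N4, with the acetyl group and a formal negative charge. In the alkyne, C3 bears the ethoxy group, C9 bears a hydrogen, and the two are joined by the triple bond. Two bonds form in each path, and each product is a five-membered ring. Each path also takes C1-N4 down to a single bond. C3-C9 is drawn triple in the alkyne and double in both products. The groups stay where they are in both cases: ethoxy on C3, acetyl on N5, methyl on N4.

The fork is one of orientation. On the substituted carbon at carbon path, C1-C3 forms and N5-C9 forms, giving `CCO[C:3]1=[CH:9][N:5](C(C)=O)[N:4](C)[CH2:1]1`. Going round that ring, the atoms run C3, C9, N5, N4, C1. On the substituted carbon at nitrogen path, C1-C9 forms and N5-C3 forms, giving `CCO[C:3]1=[CH:9][CH2:1][N:4](C)[N:5]1C(C)=O`. Here the ring runs C3, C9, C1, N4, N5, with the ethoxy-bearing carbon now bonded directly to the acetyl-bearing nitrogen. Same atoms, same groups, different connections.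

Open for now: what barrier does each orientation have, and which barrier is the lower? What differs between the two saddle points?

The bond orders are of Wiberg's kind, in the IAO basis and the charges are IAO charges, at B3LYP-D3(BJ)/def2-SVP.

Start with the substituted carbon at carbon path, where C1 meets C3 and N5 meets C9. How far have these new bonds come at the saddle point? The two forming bonds have made 23% of their change in bond order on average at the transition state of the substituted carbon at carbon path. Now the other orientation, where C1 meets C9 and N5 meets C3. For this pairing, the two forming bonds have made 24% of their change in bond order on average at the transition state of the substituted carbon at nitrogen path. Where does the saddle point stand along each path? The transition state is early in both paths.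

Next, the barriers. Barriers are counted from the separated molecules; unless something else is named they are given in electronic energy, in the gas phase, at ωB97M-V/def2-TZVP//B3LYP-D3(BJ)/def2-SVP. Setting the two paths side by side, from the substituted carbon at carbon path to the substituted carbon at nitrogen path the barrier in electronic energy above the separated molecules at ωB97M-V/def2-TZVP//B3LYP-D3(BJ)/def2-SVP in the gas phase goes down by 3.4 kcal/mol, from 13.3 kcal/mol to 9.9 kcal/mol. For this pair, the substituted carbon at nitrogen path is favoured over the substituted carbon at carbon path, of the paths computed.

What separates the two saddle points? One question is how evenly the two new bonds are being made. Here, the synchronicity at the transition state of the substituted carbon at carbon path, 0.81, is larger than that at the transition state of the substituted carbon at nitrogen path, 0.58. On the substituted carbon at nitrogen path, which new bond has come further? At the transition state of the substituted carbon at nitrogen path, N5-C3 is less advanced than C1-C9.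

Do the products separate the paths? For the two ring products, the reaction energy in electronic energy between the separate, relaxed molecules of the two sides at ωB97M-V/def2-TZVP//B3LYP-D3(BJ)/def2-SVP in the gas phase on the substituted carbon at carbon path, -70.6 kcal/mol, and that on the substituted carbon at nitrogen path, -69.8 kcal/mol, are about the same. A second look at the barriers comes from the method used for the structures: the barrier in electronic energy above the separated molecules at B3LYP-D3(BJ)/def2-SVP in the gas phase on the substituted carbon at nitrogen path, 5.0 kcal/mol, is lower than that on the substituted carbon at carbon path, 8.4 kcal/mol.

Now the charges at the saddle points. On the methylene end of the three-atom unit, the charge on C1 at the transition state of the substituted carbon at carbon path, -0.16 e, is more negative than that at the transition state of the substituted carbon at nitrogen path, -0.11 e. On the acetyl-bearing nitrogen, the charge on N5 at the transition state of the substituted carbon at carbon path, -0.32 e, is more positive than that at the transition state of the substituted carbon at nitrogen path, -0.40 e. At the alkyne carbons, one optimised structure carries 0.10 e on C3 at the transition state of the substituted carbon at carbon path and -0.29 e on C9. Its counterpart carries 0.22 e on C3 at the transition state of the substituted carbon at nitrogen path and -0.33 e on C9.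

Does the charge on C1 go along with the barrier here?

In this pair the lower barrier in electronic energy above the separated molecules at ωB97M-V/def2-TZVP//B3LYP-D3(BJ)/def2-SVP in the gas phase goes with the less negative charge on C1 at the transition state.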